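Question: for the reaction `[NH:9]=[CH2:2].C1[CH2:1][CH:4]1[NH2:8]>>[H]/[N:8]=[CH:4]/C[CH2:1][CH2:2][NH2:9]`, follow the changing bonds along the computed path and state where the transition state lies, what its barrier is, and how the hydrogen transfer proceeds.

Start with what the drawn structures show. The partner `[NH2:8][CH:4]1C[CH2:1]1` is a three-membered carbon ring. Its ring carbon C4 bears an amino group, whose nitrogen is N8, and H8 is one of the hydrogens on N8. C1 is a ring methylene next to C4. The other partner, `[CH2:2]=[NH:9]`, has a methylene carbon C2 doubly bonded to N9, which carries one hydrogen. In the product `[H]/[N:8]=[CH:4]/C[CH2:1][CH2:2][NH2:9]` the ring is gone: an open chain runs from C4 over the untouched ring methylene to C1, then to C2 and N9.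

Comparing the two sides gives the list of changes. C2-C1 forms and N9-H8 forms. C1-C4 breaks and N8-H8 breaks. C4-N8 rises to a double bond, and C2-N9 drops to a single bond. The reacting atoms C1, C2, N9, H8, N8 and C4 close a ring of six atoms at the transition state.

Three questions are open. Where on the path does the transition state lie? How high is it? Does H8 leave N8 and reach N9 in one motion or in two?

Two conventions are needed. For the bonds, bond orders are Wiberg bond orders in the IAO basis. For the energies, what follows is electronic energy at B3LYP-D3(BJ)/def2-SVP in the gas phase wherever nothing else is named, with each barrier counted from the complex of the two partners.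

Now walk the path from the reactant end. The thing to look at is the ring bond C1-C4 beside the two contacts between the partners, C2-C1 and N9-H8. The calculation finds that 26% into the stretch of the path in which the bonds change, the electronic energy at B3LYP-D3(BJ)/def2-SVP in the gas phase stands at 33.3 kcal/mol above the complex of the two partners; C2-C1 is 2.46 Å long (bond order 0.14), N9-H8 is 1.78 Å long (0.12), C1-C4 is 1.93 Å long (0.63), N8-H8 is 1.05 Å long (0.79).

Next comes the saddle point itself. Its position is the next thing to settle: the transition state lies at 45% of the stretch of the path in which the bonds change. As to its character, judged by how far the bond changes have come, the transition state is early. The top of the path is a 38.8 kcal/mol barrier in electronic energy above the complex of the two partners at B3LYP-D3(BJ)/def2-SVP in the gas phase. A single-point energy on the same geometry yields a 48.0 kcal/mol barrier in electronic energy above the complex of the two partners at ωB97M-V/def2-TZVP//B3LYP-D3(BJ)/def2-SVP in the gas phase.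

What of H8 on its way between the two nitrogens? For this transfer, along the path N8-H8 and N9-H8 change together. For the path as a whole, along the path the bonds change in one stage.

Finally, go to the product end and look at the same four bonds again, now with the chain open and H8 on its new nitrogen: 98% into the stretch of the path in which the bonds change, the electronic energy at B3LYP-D3(BJ)/def2-SVP in the gas phase stands at 19.0 kcal/mol below the complex of the two partners; C2-C1 is 1.71 Å long (bond order 0.94), N9-H8 is 1.02 Å long (0.84), C1-C4 is 2.32 Å long (0.03), N8-H8 is 1.85 Å long (0.08).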